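A methyl group and a pyridine ring, bonded through the carbon opposite its nitrogen, share one ring carbon right next to the ring oxygen: `C[C@@:6]1(c2ccncc2)[CH:7]=[CH:3][O:1]1>>C/[C:6](c1ccncc1)=[CH:7]/[CH:3]=[O:1]`. As drawn, from left to right, this step is a four-electron ring opening of a 2H-oxete.

I start with the left-hand structure and count four ring atoms: O1, C3, C7 and C6. C6 is a quaternary carbon. It carries the methyl group, the pyridine ring, O1 and C7, four different groups, and the drawing marks it as a stereocentre. C7 and C3 each carry one hydrogen and share the one double bond of the ring. C3 also carries O1, which makes the ring a cyclic enol ether, with its oxygen bonded to a vinyl carbon on one side and to the quaternary carbon on the other.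

Four bonds change between the two sides of the arrow. O1-C6 breaks, and the ring opens there. O1-C3 rises to a double bond. C7-C6 rises to a double bond. C3-C7 drops to a single bond. No bond forms between atoms that were unbonded in the reactant.

What comes out, `C/[C:6](=[CH:7]/[CH:3]=[O:1])c1ccncc1`, is an open-chain unsaturated aldehyde. C3 now bears a carbonyl oxygen and keeps its hydrogen, and C6 has lost its stereocentre and bears a double bond to C7. As drawn, that double bond has the methyl group trans to C3 and the pyridine ring cis to it. The methyl group and the pyridine ring stay on C6 with all their own bonds as drawn.

Both barriers count from the reactant at its lowest located minimum, at B3LYP-D3(BJ)/def2-SVP in the gas phase, with geometries and harmonic frequencies of that level; in this class one molecule passes through the saddle point. Vibrations keep half a quantum each even at absolute zero: the zero-point energy; its change on the way to the saddle point goes into the barrier. The barrier goes from 22.7 kcal/mol in electronic energy to 20.9 kcal/mol with zero-point energy: by -1.8 kcal/mol. 212 reactions counted for the class: a median correction of -1.8 kcal/mol, four in five between -2.0 kcal/mol and -1.3 kcal/mol. Among these reactions a correction of -1.8 kcal/mol brought the electronic barrier to the one with zero-point energy, within a margin of 0.5 kcal/mol, in at least four cases in five. For this reaction the median correction gives 20.9 kcal/mol, the computed barrier 20.9 kcal/mol: a gap of 0.0 kcal/mol, inside the margin.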